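A: Here is the step: `C[O:6][CH:5](C)[CH2:3][C:2](=O)NN>>C[CH:5]=[CH2:3].C[O:6][C:2](=O)NN`. The forecaster's first thought was that the four reacting atoms would have to close a small ring, and it reasoned that a rearrangement of this type should cost a great deal of energy.

B: Read me the drawn changes, so that I have the labels.

A: In the reactant `C[O:6][CH:5](C)[CH2:3][C:2](=O)NN` the methoxy oxygen O6 is bonded to C5. C5 is bonded to C3, and C3 to the carbonyl carbon C2. In the products, `C[CH:5]=[CH2:3]` and `C[O:6][C:2](=O)NN`, O6 is bonded to C2. C2-O6 forms. C3-C2 breaks, and so does C5-O6. C5-C3 rises to a double bond.

B: Did the forecaster see anything that would ease the climb?

A: The forecaster argued that the carbonyl carbon could accept a lone pair of the oxygen. It reasoned that C5 might carry some positive charge as its bond to oxygen stretched. Against that, the forecaster thought that the hydrazide nitrogen would make C2 a poorer target for the oxygen. The barrier was still expected to be very high.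

B: And the geometry?

A: The forecaster expected C5-O6 to be strongly stretched, because it pictured the methoxy group leaving C5 almost as an ion pair would. For C2-O6 it reasoned that the small ring would hold the two atoms close, so the oxygen should be partly bonded to the acyl carbon. With one bond thought to be much broken and the other much formed, the forecaster concluded that the transition state would be late.

Bond orders (Wiberg, IAO basis) and IAO charges are ours, at B3LYP-D3(BJ)/def2-SVP on the geometries of the RGD1 data set. The saddle point and the energies are that set's own: electronic energies at B3LYP-D3/TZVP in the gas phase, each side as the set optimised it, each molecule on its own. The set assigned the saddle point to this reaction with a trained classifier, and it reports no path followed from it at a DFT level.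

B: Take the leaving bond. How long is it?

A: The optimised saddle point, a ring of four atoms, has a C5-O6 distance of 2.08 Å at the transition state. On this stretch, the forecast of 2.10 Å for C5-O6 is 0.02 Å longer than the calculated value and counts as a hit.

B: What about the new bond to the carbonyl carbon?

A: There the geometry shows a C2-O6 distance of 1.59 Å. The forecast of 1.75 Å for C2-O6 is 0.16 Å longer than the calculated value.

B: The carbon-carbon bond had no length attached to it in the forecast. Where does it stand?

A: The structure has a C3-C2 distance of 1.75 Å. In bond orders, the bond order of C3-C2 at the transition state, 0.61, is larger than that of C5-O6, 0.27. The alkene bond in the making carries a bond order of 1.27 for C5-C3 at the transition state.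

B: How far has each bond come, as a share of its change?

A: Bond by bond: C5-O6 has made 71% of its change in bond order, and C2-O6 has made 63% of its change in bond order. For the third, C3-C2 has made 37% of its change in bond order. C2-O6 is further along than C3-C2 at the transition state, and at the transition state, C3-C2 is less advanced than C5-O6.

B: And averaged?

A: Over the set, the three forming and breaking bonds have made 57% of their change in bond order on average at the transition state. As to the character of the saddle point, the blind forecast that the transition state would be late does not hold: this is a central transition state.

B: Now the energies. What separates the two sides?

A: The calculation gives an 11.6 kcal/mol reaction energy. The way back has a reverse barrier of 60.6 kcal/mol above the separate products.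

B: And the forward climb?

A: It comes out as a barrier of 72.2 kcal/mol above the reactant. Against this figure, the blind forecast of 85.0 kcal/mol for the barrier lies 12.8 kcal/mol over the calculated value.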